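Exam question: follow the step `c1cc[c:7]([O:9]/[CH:2]=[N:4]/c2cccnc2)cc1>>c1cc[c:7]([N:4](c2cccnc2)[CH:2]=[O:9])cc1` along its path, and state where its transition state lies and how high its barrier is.

The bond C7-N4 has to form and the bond C7-O9 has to break. C7 is the ring carbon of the phenyl group that carries the link to the rest of the molecule. In the reactant `[CH:2](=[N:4]\c1cccnc1)/[O:9][c:7]1ccccc1` it is bonded to O9, O9 is bonded to C2, and C2, which bears one hydrogen, is joined by a double bond to N4. N4 also carries the pyridine ring, through a ring carbon. In the product `[O:9]=[CH:2][N:4]([c:7]1ccccc1)c1cccnc1` the phenyl group stands on N4, which now bears both rings, and O9 is bonded to C2 alone. As drawn, C2-N4 drops to a single bond and O9-C2 rises to a double bond. The pyridine ring and the hydrogen on C2 stay where they are in both drawings. No atom enters or leaves: reactant and product are isomers. The atoms to keep in view are C7, which changes its partner, and O9, C2 and N4, the chain that it travels along.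

As drawn, from left to right, this step is a Chapman rearrangement.

Two quantities are needed at each point of the path: the energy and the state of the changing bonds. Energies are given in electronic energy at B3LYP-D3(BJ)/def2-SVP in the gas phase, unless something else is named, and a barrier is counted from the minimum at the reactant end of the path. Bond orders are Wiberg bond orders in the IAO basis.

At C7, the atoms to watch are N4 and O9: 5% into the stretch of the path in which the bonds change, the electronic energy at B3LYP-D3(BJ)/def2-SVP in the gas phase stands at 23.3 kcal/mol above the minimum at the reactant end of the path; C7-N4 is 2.22 Å long (bond order 0.07), C7-O9 is 1.45 Å long (0.90).

Where does the transition state lie? The transition state comes at 44% of the stretch of the path in which the bonds change.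

How far in bond order has the pair of changing bonds come there? The two forming and breaking bonds have made 47% of their change in bond order at the transition state, on average: by that measure (under 40% early, over 60% late) it is central; where it lies on the way, in per cent of the stretch, is another measure.

How high is that transition state? In the calculation the climb comes out as a barrier in electronic energy above the minimum at the reactant end of the path at B3LYP-D3(BJ)/def2-SVP in the gas phase that comes to 44.9 kcal/mol. Beside it stands a barrier in electronic energy above the minimum at the reactant end of the path at ωB97M-V/def2-TZVP//B3LYP-D3(BJ)/def2-SVP in the gas phase that comes to 46.6 kcal/mol. The path runs in one stage.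

Then look once more at C7 and its partners N4 and O9: 51% into the stretch of the path in which the bonds change, the electronic energy at B3LYP-D3(BJ)/def2-SVP in the gas phase stands at 43.5 kcal/mol above the minimum at the reactant end of the path; C7-N4 is 1.87 Å long (bond order 0.57), C7-O9 is 1.89 Å long (0.37).

At 51% of that stretch the path is not yet at its end: the energy there lies 60.5 kcal/mol above the minimum at the product end of the path. For the whole step the calculation finds a -17.0 kcal/mol reaction energy in electronic energy between the minima at the two ends of the path at B3LYP-D3(BJ)/def2-SVP in the gas phase.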